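The forecaster could see the two structures, the bonds that change, the level, the medium and what was asked. It could see no number from the calculation. I start where it started, with the drawing: `COC(=O)[C:2](=[CH2:1])/[CH:9]=[CH:3]/COC/[CH:8]=[CH:6]/Cl>>COC(=O)[C:2]1=[CH:9][C@H:3]2COC[C@H:8]2[C@H:6](Cl)[CH2:1]1`. The step drawn here, read from left to right, is an intramolecular Diels-Alder reaction.

I read the atoms. C1, C2, C9 and C3 make up the four-carbon unit with its two double bonds, and the ester group sits on C2. C6 carries the chlorine and is double-bonded to C8. A tether runs from C3 through a methylene, the ether oxygen and a second methylene to C8. Two bonds form: C1-C6 and C3-C8. C2-C9 rises to a double bond. C1-C2 drops to a single bond. C9-C3 drops to a single bond. C6-C8 drops to a single bond. The product holds a six-membered carbocycle fused to a five-membered ring with the oxygen in it.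

Now its reasoning. The forecaster judged the electronic pairing poor. It reasoned that the ester group and the chlorine would leave neither partner strongly activated toward the other. It expected a barrier somewhat higher than for a well-matched intermolecular cycloaddition. The forecaster reasoned that the short tether would force C3 and C8 close together early. It concluded that C3-C8 should be the more advanced bond and that C1-C6 should trail it at a greater distance. The forecaster pictured partial bonds of intermediate length, and it concluded that the transition state would be central.

I keep those guesses in mind and turn to the calculation. I ask for the height. Energies are given in electronic energy at ωB97M-V/def2-TZVP//B3LYP-D3(BJ)/def2-SVP in the gas phase, unless something else is named, and a barrier is counted from the reactant at its lowest located minimum. The climb comes out as a barrier of 24.3 kcal/mol in electronic energy above the reactant at its lowest located minimum at ωB97M-V/def2-TZVP//B3LYP-D3(BJ)/def2-SVP in the gas phase. The blind forecast of 28.0 kcal/mol for the barrier in electronic energy above the reactant at its lowest located minimum at ωB97M-V/def2-TZVP//B3LYP-D3(BJ)/def2-SVP in the gas phase was 3.7 kcal/mol too high. Across the whole step I write down a -46.6 kcal/mol reaction energy in electronic energy between the separate, relaxed molecules of the two sides at ωB97M-V/def2-TZVP//B3LYP-D3(BJ)/def2-SVP in the gas phase. The path has a single stage.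

Next comes the geometry of the saddle point. I take the methylene end of the four-carbon unit and the chlorine-bearing carbon. The optimised structure has C1-C6 at 2.21 Å at the transition state. The forecast of 2.45 Å for C1-C6 was 0.24 Å too long. Now the tether side. The calculation places C3-C8 at 2.32 Å. The forecast of 2.15 Å for C3-C8 was 0.17 Å too short. For scale, I look at the finished bonds: C1-C6 at 1.52 Å at the product end of the path and C3-C8 at 1.55 Å.

I want bond orders now. Bond orders are Wiberg bond orders in the IAO basis and charges are IAO charges, at B3LYP-D3(BJ)/def2-SVP. The new bonds stand as C1-C6 with a bond order of 0.37 at the transition state and C3-C8 with a bond order of 0.29. Around them the skeleton shows C1-C2 with a bond order of 1.45, C9-C3 with a bond order of 1.53 and C6-C8 with a bond order of 1.51. The central link of the four-carbon unit shows C2-C9 with a bond order of 1.31.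

How far have the new bonds come? C1-C6 has covered 37% of the way to its product bond order. C3-C8 has covered 30% of the way to its product bond order. The forecaster's guess that C3-C8 would be the more advanced bond does not hold: C1-C6 is shorter and further along. On average the two forming bonds stand at 33% of their change in bond order. The pair shows a synchronicity of 0.89 at the transition state. The blind forecast that the transition state would be central does not hold: the transition state is early.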